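`COC(=O)[N-:3][N+:2](C)=[CH2:1].C[CH:9]=[CH2:4]`

The bonds at stake, C1-C9, N3-C4, C1-N2 and C9-C4, are read from the reaction as drawn: `COC(=O)[N-:3][N+:2](C)=[CH2:1].C[CH:9]=[CH2:4]>>COC(=O)[N:3]1[N:2](C)[CH2:1][C@@H:9](C)[CH2:4]1`. The step drawn here, read from left to right, is a 1,3-dipolar cycloaddition of an azomethine imine to an alkene. In the dipole, `COC(=O)[N-:3][N+:2](C)=[CH2:1]`, the methylene carbon C1 is double-bonded to N2, which bears a methyl group and a formal positive charge. N2 is joined to N3, which bears a formal negative charge and a methoxycarbonyl group. The alkene is propene, `C[CH:9]=[CH2:4]`: C9 bears a methyl group and one hydrogen, and C4 is the methylene end. C1-C9 forms, linking the methylene carbon of the dipole to the methyl-bearing alkene carbon. N3-C4 forms, linking the negatively charged nitrogen to the methylene end of the alkene. C1-N2 drops to a single bond, and C9-C4 drops to a single bond. The product, `COC(=O)[N:3]1[N:2](C)[CH2:1][C@@H:9](C)[CH2:4]1`, contains a new five-membered ring with no formal charges, and C9 is now a stereocentre bearing methyl, hydrogen, C1 and C4. Electronic energies in the gas phase, barriers from the separated molecules; both levels on geometries from B3LYP-D3(BJ)/def2-SVP. Between B3LYP/def2-SVP and B3LYP-D3(BJ)/def2-SVP this step's barrier moves by -7.9 kcal/mol: from 10.9 kcal/mol to 3.0 kcal/mol. The 97 steps of its class computed alike show -9.5 kcal/mol in the median for that change, eight of ten between -10.3 kcal/mol and -8.2 kcal/mol: this step lies over the upper end of that span. What carries over to a next step computed alike is the barrier at B3LYP/def2-SVP plus the class's median, with an allowance of 1.3 kcal/mol, as an estimate of the barrier at B3LYP-D3(BJ)/def2-SVP: it held in eight of ten or more of these steps. Left as it stands, this step's 10.9 kcal/mol at B3LYP/def2-SVP lies 7.9 kcal/mol from its barrier at B3LYP-D3(BJ)/def2-SVP; once the median is added the distance is 1.6 kcal/mol (the sum: 1.4 kcal/mol): outside the allowance. The 97 steps counted include this step.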